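The question is how high the barrier of the step `Fc1ccc([C:9]#[N+:1][O-:6])cc1.c1csc([C:8]#[CH:2])c1>>Fc1ccc(-[c:9]2[n:1][o:6][c:8](-c3cccs3)[cH:2]2)cc1` stands and what that number means. C9 carries the fluorophenyl group and is bonded to N1, which in turn is bonded to O6. C8 carries the thiophene ring, and C2 beside it is the alkyne end with a hydrogen. Two bonds form, C9-C2 and O6-C8, and a five-membered ring closes through C9, N1, O6, C8 and C2. As drawn, from left to right, this step is a 1,3-dipolar cycloaddition of a nitrile oxide to an alkyne.

The forecaster reasoned that the linear alkyne would pay only a small distortion cost and that the dipole would bend only moderately. The forecaster thought the thiophene ring would raise the filled orbital of the alkyne somewhat. The forecaster judged that neither partner was strongly activated. The forecaster expected the reaction to release energy because two pi bonds would become two sigma bonds within an isoxazole ring. It reasoned that relief of the charge-separated dipole would add to the driving force.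

The setting, unless another is named: electronic energy, ωB97M-V/def2-TZVP//B3LYP-D3(BJ)/def2-SVP, the gas phase, with a barrier measured from the separated molecules. The calculation finds a 14.9 kcal/mol barrier above the separated molecules, in electronic energy at ωB97M-V/def2-TZVP//B3LYP-D3(BJ)/def2-SVP in the gas phase. As to the height of this climb, the blind forecast of 13.0 kcal/mol for the barrier in electronic energy above the separated molecules at ωB97M-V/def2-TZVP//B3LYP-D3(BJ)/def2-SVP in the gas phase proved 1.9 kcal/mol too low, which counts as a hit.

The kind of energy comes next. The first correction brings a 15.1 kcal/mol barrier above the separated molecules, in electronic energy with zero-point energy at ωB97M-V/def2-TZVP//B3LYP-D3(BJ)/def2-SVP in the gas phase. The barrier, counted from the separated molecules, moves by 0.2 kcal/mol when electronic energy with zero-point energy takes the place of electronic energy at B3LYP-D3(BJ)/def2-SVP in the gas phase: the two values count as about the same. The thermal terms then bring a 15.0 kcal/mol barrier above the separated molecules, in enthalpy at ωB97M-V/def2-TZVP//B3LYP-D3(BJ)/def2-SVP in the gas phase. The barrier, counted from the separated molecules, moves by 0.1 kcal/mol when enthalpy takes the place of electronic energy at B3LYP-D3(BJ)/def2-SVP in the gas phase: the two values count as about the same.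

The free energy of activation is the enthalpy of activation minus temperature times the entropy of activation, taken between the saddle point and the separated molecules in a chosen standard state. Its first value is a 26.4 kcal/mol barrier above the separated molecules, in free energy (harmonic, 1 atm) at ωB97M-V/def2-TZVP//B3LYP-D3(BJ)/def2-SVP in the gas phase. The barrier, counted from the separated molecules, rises by 11.5 kcal/mol when free energy (harmonic, 1 atm) takes the place of electronic energy at B3LYP-D3(BJ)/def2-SVP in the gas phase. A new treatment of the low modes brings a 28.1 kcal/mol barrier above the separated molecules, in free energy (low modes after Grimme, 1 atm) at ωB97M-V/def2-TZVP//B3LYP-D3(BJ)/def2-SVP in the gas phase. A new standard state brings a 24.5 kcal/mol barrier above the separated molecules, in free energy (harmonic, 1 M) at ωB97M-V/def2-TZVP//B3LYP-D3(BJ)/def2-SVP in the gas phase. With both changes the value is a 26.2 kcal/mol barrier above the separated molecules, in free energy (low modes after Grimme, 1 M) at ωB97M-V/def2-TZVP//B3LYP-D3(BJ)/def2-SVP in the gas phase.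

Now the level of theory. Level after level on the same structures (the saddle point and the minima on both sides, from B3LYP-D3(BJ)/def2-SVP), the barrier in electronic energy above the separated molecules in the gas phase reads 10.4 kcal/mol at B3LYP-D3(BJ)/def2-SVP, 13.0 kcal/mol at B3LYP-D3(BJ)/def2-TZVP, 16.1 kcal/mol at ωB97X-D/6-311+G(d,p), 17.4 kcal/mol at ωB97X-D/def2-TZVP and 14.9 kcal/mol at ωB97M-V/def2-TZVP. From B3LYP-D3(BJ)/def2-SVP to B3LYP-D3(BJ)/def2-TZVP//B3LYP-D3(BJ)/def2-SVP the barrier, counted from the separated molecules, rises by 2.6 kcal/mol; both barriers are in electronic energy in the gas phase. Then, from B3LYP-D3(BJ)/def2-SVP to ωB97X-D/6-311+G(d,p)//B3LYP-D3(BJ)/def2-SVP the barrier, counted from the separated molecules, rises by 5.7 kcal/mol; both barriers are in electronic energy in the gas phase. Finally, from B3LYP-D3(BJ)/def2-SVP to ωB97X-D/def2-TZVP//B3LYP-D3(BJ)/def2-SVP the barrier, counted from the separated molecules, rises by 7.0 kcal/mol; both barriers are in electronic energy in the gas phase.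

The step ends in the isoxazole ring. It has a reaction energy of -77.9 kcal/mol between the minima at the two ends of the path, in electronic energy at ωB97M-V/def2-TZVP//B3LYP-D3(BJ)/def2-SVP in the gas phase. It also shows a reaction energy of -72.2 kcal/mol between the minima at the two ends of the path, in electronic energy at B3LYP-D3(BJ)/def2-SVP in the gas phase. It further has a reaction energy of -85.5 kcal/mol between the separate, relaxed molecules of the two sides, in electronic energy at ωB97M-V/def2-TZVP//B3LYP-D3(BJ)/def2-SVP in the gas phase. The blind forecast of -70.0 kcal/mol for the reaction energy in electronic energy between the separate, relaxed molecules of the two sides at ωB97M-V/def2-TZVP//B3LYP-D3(BJ)/def2-SVP in the gas phase proved 15.5 kcal/mol too high.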